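`Br[C:9]([CH:3]=[CH2:6])=[CH2:1].COC[C:7](C)=[S:8]>>COC[C@@:7]1(C)[CH2:6][CH:3]=[C:9](Br)[CH2:1][S:8]1`

`Br[C:9]([CH:3]=[CH2:6])=[CH2:1].C[C:7](C1CC1)=[S:8]>>C[C@:7]1(C2CC2)[CH2:6][CH:3]=[C:9](Br)[CH2:1][S:8]1`

As drawn, from left to right, either reaction is a hetero-Diels-Alder reaction of a diene with a thiocarbonyl compound.

The diene is the same in both reactions: a chain of four carbons running C1, C9, C3, C6, with double bonds at C9-C1 and C6-C3 and a bromine on C9. The partner in both is a thiocarbonyl compound with a carbon-sulfur double bond, C7-S8, and a methyl group on C7. Two new bonds form in each reaction: C6-C7 joins one end of the diene to the partner's carbon, and C1-S8 joins the other end to its sulfur. No bond breaks outright. C7-S8, C6-C3 and C9-C1 each drop to a single bond, and C3-C9 rises to a double bond.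

The one thing changed is the second group on C7. In the methoxymethyl member it is a methoxymethyl group, tied to C7 through its methylene carbon, with the oxygen next along the chain. In the cyclopropyl member it is a cyclopropyl ring, tied to C7 through one of its three ring carbons. In both, this group sits directly on C7, a reacting atom that takes a new bond. Each product is a six-membered ring of S8, C1, C9, C3, C6 and C7, with the bromine on C9 at the new double bond. In the ring, C7 carries the methyl group and the changed group.

Both kinds of energy rest on the geometries computed at B3LYP-D3(BJ)/def2-SVP, and the harmonic frequencies are computed there too; gaps of 1.0 kcal/mol or less are left uncalled; the level B3LYP-D3(BJ)/def2-SVP and the gas phase apply to every barrier here; a barrier means, for both members, the height above the separated molecules; a free energy here means 298.15 K and an ideal gas at 1 atm for every molecule; two freely moving molecules have become one body at the saddle point, which trades translation and rotation for vibration, and the free energy counts this trade where the electronic energy does not.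

In electronic energy one finds a barrier of 4.6 kcal/mol for the methoxymethyl member and of 8.7 kcal/mol for the cyclopropyl member; the gap is 4.1 kcal/mol, and the lower barrier is the methoxymethyl member's.

The methoxymethyl member comes to a barrier of 19.8 kcal/mol in free energy, the cyclopropyl member to one of 23.8 kcal/mol: the methoxymethyl member has the lower barrier, by 4.0 kcal/mol.

The change from electronic energy to free energy moves the methoxymethyl member's barrier by +15.2 kcal/mol and the cyclopropyl member's by +15.1 kcal/mol; the gap between the two, counted as the cyclopropyl member's barrier less the methoxymethyl member's, changes from +4.1 kcal/mol to +4.0 kcal/mol, by 0.1 kcal/mol.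

Among 80 counted pairs that 107 reactions of the class form, a gap moves by 0.2 kcal/mol in the median where a barrier moves by 14.8 kcal/mol (sizes alone), and by 0.6 kcal/mol or less in eight pairs of ten; where the gap is called in electronic energy, in 57 pairs, the order holds in free energy in 54, turns in none and is too close to call in 3; the class's count takes in this pair too.

As for a further pair of this class, the gap in electronic energy carries over to free energy as it is, within 0.6 kcal/mol in eight cases of ten; the barriers themselves move at least twice as far: 14.8 kcal/mol in the median against 0.2 kcal/mol; the 0.6 kcal/mol comes from the spread of the gaps' moves and says nothing of the error of the harmonic treatment.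

The gap of this pair moves by 0.1 kcal/mol, which lies within the 0.6 kcal/mol that covers eight cases of ten; the order of the two holds, with the methoxymethyl member the lower in electronic energy as in free energy.

How often such an estimate holds was counted on some computed cases of the class; for further cases it may hold less often.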